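Notes to self on one pair of ring openings. Start from the drawings. The hydrogen member is `C1[O:7][CH:9]=[N:8][CH2:3]1`, the methyl member is `C[C:9]1=[N:8][CH2:3]C[O:7]1`; both are five-membered rings holding one oxygen and one nitrogen. C9 is bonded to O7 and doubly bonded to N8, and N8 is bonded to C3, which carries H3. The group that varies sits directly on C9, an atom that gives up a bond in this step. It is two atoms away from C3 and not attached to O7.

What has to happen, read off `C1[O:7][CH:9]=[N:8][CH2:3]1>>C([OH:7])[CH:3]=[N+:8]=[CH-:9]`: C9-O7 breaks, C3-H3 breaks, and O7-H3 forms. The ring opens to a chain with a hydroxyl end, a formal plus on N8 and a formal minus on C9, `[CH-]=[N+]=CCO` or `C[C-]=[N+]=CCO`.

A forecaster working from the structures alone pictured O7 leaving C9 with the bonding pair while taking up H3 as a proton. The forecaster reasoned that C9 would turn partly positive on the way to the saddle point. It reasoned that a methyl group on C9 should feed electron density to exactly that spot. The forecaster thought the methyl group would also steady the closed ring somewhat, but it judged that effect to be the weaker one. The methyl group was thought to be too remote from C3 and O7 to disturb the hydrogen transfer. The forecaster therefore expected the methyl ring to open over the lower barrier.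

Convention for everything below: energies are given in electronic energy at ωB97M-V/def2-TZVP//B3LYP-D3(BJ)/def2-SVP in the gas phase, unless something else is named, and a barrier is counted from the minimum at the reactant end of the path. On the ordering of the two: the blind forecast that the methyl member would have the lower barrier does not hold: the barrier in electronic energy above the minimum at the reactant end of the path at ωB97M-V/def2-TZVP//B3LYP-D3(BJ)/def2-SVP in the gas phase for the methyl member, 91.6 kcal/mol, is higher than that for the hydrogen member, 90.4 kcal/mol. The blind forecast of 3.0 kcal/mol for the gap by which the methyl member would lie below the other, both barriers taken in electronic energy above the minimum at the reactant end of the path at ωB97M-V/def2-TZVP//B3LYP-D3(BJ)/def2-SVP in the gas phase, came out 4.2 kcal/mol too large. Stated directly for the pair, the barrier in electronic energy above the minimum at the reactant end of the path at ωB97M-V/def2-TZVP//B3LYP-D3(BJ)/def2-SVP in the gas phase of the methyl member lies 1.2 kcal/mol above that of the hydrogen member.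

Now the saddle points; by bond order is meant the Wiberg bond order in the IAO basis, at B3LYP-D3(BJ)/def2-SVP. The changed group is on C9. The bond to ask about is C9-O7, set against the two bonds of the hydrogen transfer. In the optimised structure, O7-H3 is further along than C9-O7 at the transition state of the hydrogen member, and at the transition state of the hydrogen member, C3-H3 is further along than C9-O7. Next the other ring: O7-H3 is further along than C9-O7 at the transition state of the methyl member, and C3-H3 is further along than C9-O7 at the transition state of the methyl member. Side by side, the two members are about the same in the O7-H3 distance, the C9-O7 distance, the C3-H3 distance, the share of its change in bond order that O7-H3 has made, the share of its change in bond order that C9-O7 has made and the share of its change in bond order that C3-H3 has made, all at the transition state. As for the place along the path, the transition state is central in both members.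

Where the step ends: the reaction energy in electronic energy between the minima at the two ends of the path at ωB97M-V/def2-TZVP//B3LYP-D3(BJ)/def2-SVP in the gas phase for the hydrogen member, 54.7 kcal/mol, is lower than that for the methyl member, 57.4 kcal/mol.

For a check at the geometry's own level, the calculation finds a barrier of 90.1 kcal/mol in electronic energy above the minimum at the reactant end of the path at B3LYP-D3(BJ)/def2-SVP in the gas phase for the hydrogen member. Its partner has a barrier of 90.8 kcal/mol in electronic energy above the minimum at the reactant end of the path at B3LYP-D3(BJ)/def2-SVP in the gas phase for the methyl member.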